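I start with the bonds in `CC(=O)/[CH:1]=[N+:8](/C)[O-:7].C[C:2](C)=[CH:6][N+](=O)[O-]>>CC(=O)[C@H:1]1[N:8](C)[O:7][C@H:6]([N+](=O)[O-])[C:2]1(C)C`. C1-C2 forms. O7-C6 forms. C1-N8 drops to a single bond, and C2-C6 drops to a single bond. The nitro group stays on C6, the acetyl group stays on C1, and both methyl groups stay on C2. The new ring holds C1, C2, C6, O7 and N8, five atoms. As drawn, from left to right, this step is a 1,3-dipolar cycloaddition of a nitrone to an alkene.

I take the endo transition state in which the acetyl carbonyl group is s-trans to the reacting C1-N8 double bond. How high is its barrier? Which kind of energy do I quote? From which zero do I count? I fix a convention now. The level is ωB97M-V/def2-TZVP//B3LYP-D3(BJ)/def2-SVP in the gas phase, the energies are given in electronic energy and a barrier is counted from the separated molecules, unless something else is named.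

The saddle point carries a barrier of 16.2 kcal/mol in electronic energy above the separated molecules at ωB97M-V/def2-TZVP//B3LYP-D3(BJ)/def2-SVP in the gas phase. Now I walk through the kinds of energy, one at a time. Zero-point energy is the next term, and I write down a barrier of 17.7 kcal/mol in electronic energy with zero-point energy above the separated molecules at ωB97M-V/def2-TZVP//B3LYP-D3(BJ)/def2-SVP in the gas phase. At B3LYP-D3(BJ)/def2-SVP in the gas phase, electronic energy with zero-point energy in place of electronic energy raises the barrier, counted from the separated molecules, by 1.5 kcal/mol. Enthalpy comes next, and I note a barrier of 17.0 kcal/mol in enthalpy above the separated molecules at ωB97M-V/def2-TZVP//B3LYP-D3(BJ)/def2-SVP in the gas phase. Free energy is the next kind, and here I get a barrier of 32.2 kcal/mol in free energy (harmonic, 1 atm) above the separated molecules at ωB97M-V/def2-TZVP//B3LYP-D3(BJ)/def2-SVP in the gas phase. At B3LYP-D3(BJ)/def2-SVP in the gas phase, free energy (harmonic, 1 atm) in place of electronic energy raises the barrier, counted from the separated molecules, by 16.0 kcal/mol.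

The treatment of low modes after Grimme gives each vibration an entropy between that of a harmonic oscillator and that of a free rotor, closer to the rotor the softer the vibration, and it leaves zero-point energy and enthalpy harmonic. With that treatment I have a barrier of 32.3 kcal/mol in free energy (low modes after Grimme, 1 atm) above the separated molecules at ωB97M-V/def2-TZVP//B3LYP-D3(BJ)/def2-SVP in the gas phase. The standard state is the remaining choice, and I take it in both treatments. The harmonic treatment gives a barrier of 30.4 kcal/mol in free energy (harmonic, 1 M) above the separated molecules at ωB97M-V/def2-TZVP//B3LYP-D3(BJ)/def2-SVP in the gas phase. The treatment of low modes gives a barrier of 30.4 kcal/mol in free energy (low modes after Grimme, 1 M) above the separated molecules at ωB97M-V/def2-TZVP//B3LYP-D3(BJ)/def2-SVP in the gas phase.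

Now the zero. The two partners can also sit together as a complex, a minimum at the reactant end of the path. Counting from that complex, I get a barrier of 25.9 kcal/mol in electronic energy above the complex of the two partners at ωB97M-V/def2-TZVP//B3LYP-D3(BJ)/def2-SVP in the gas phase. In free energy, the same complex gives a barrier of 29.9 kcal/mol in free energy (harmonic, 1 atm) above the complex of the two partners at ωB97M-V/def2-TZVP//B3LYP-D3(BJ)/def2-SVP in the gas phase. How far apart do the two zeros lie? Counted from the complex of the two partners the barrier in electronic energy at B3LYP-D3(BJ)/def2-SVP in the gas phase is 13.9 kcal/mol higher than counted from the separated molecules. One caution: in a basis of this size each partner borrows the other's basis functions once the two are close, which lowers the complex and the transition state by a few kcal/mol against the separated molecules (basis-set superposition).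

Where does the step lead? I find a reaction energy that comes to -21.4 kcal/mol in electronic energy between the minima at the two ends of the path at ωB97M-V/def2-TZVP//B3LYP-D3(BJ)/def2-SVP in the gas phase. I also find a reaction energy that comes to -10.8 kcal/mol in electronic energy between the minima at the two ends of the path at B3LYP-D3(BJ)/def2-SVP in the gas phase.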